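Question: for the step `CC(C)C[C:6]([C:9](C)=[O:3])=[C:10]=[O:7].C[C:5]#[CH:4]>>CC(C)C[c:6]1[c:9](C)[o:3][cH:4][c:5](C)[c:10]1=[O:7]`, how far along its path does the saddle point lie, how does that position go with the reaction energy, and where does this step stand among the steps of its class?

Answer: two bonds have to be made, O3-C4 and C10-C5, and no bond has to be broken outright; all else that changes is the order of bonds among the atoms that these two new bonds join into a ring. The left-hand molecule, `C[C:9](=[O:3])[C:6](=[C:10]=[O:7])CC(C)C`, holds a ketene unit running from C6 through C10 to O7, and on C6 an acetyl group whose carbonyl is made up of C9 and O3. The right-hand molecule, `[CH:4]#[C:5]C`, is propyne, with its triple bond between C4 and C5. The product is `Cc1occ(C)c(=O)c1CC(C)C`.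

The step drawn here, read from left to right, is a [4+2] cycloaddition of an alpha-oxoketene with an alkyne to a 4H-pyran-4-one.

O3, the carbonyl oxygen of the acetyl group, bonds to C4, the alkyne carbon that carries hydrogen. C10, the central carbon of the ketene unit, bonds to C5, the alkyne carbon that carries the methyl group. Reading round the product from O3 through C4, C5, C10, C6 and C9 and back to O3 gives a six-membered ring with one oxygen in it. Inside that ring, C9-C6 rises to a double bond, O3-C9 drops to a single bond, and C6-C10 drops to a single bond. The triple bond C4-C5 becomes a double bond. O7 stays on C10 as a carbonyl oxygen, drawn with a double bond on both sides of the reaction.

The groups at these atoms are few. C6 bears an isobutyl group, joined through its methylene end, and it carries no hydrogen. C9 bears a methyl group, and C5 bears a methyl group as well. C4 bears one hydrogen and no carbon group. C10 bears nothing besides O7. In the product, the isobutyl group on C6 therefore stands between the methyl-bearing C9 and the carbonyl carbon C10, and the methyl group on C5 stands next to C10 on the other side.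

At B3LYP-D3(BJ)/def2-SVP in the gas phase: electronic energies, counted from the complex of the two partners; a bond's progress is the share made of its change in Wiberg bond order between the path's two ends. 22.2 kcal/mol up to the saddle point, -61.5 kcal/mol from end to end of the path. The saddle point has O3-C4 at 2.18 Å (bond order 0.20) and C10-C5 at 2.08 Å (bond order 0.34). 24%: so far, on the mean, the two forming bonds have come at the saddle point; over 102 steps of the class, computed alike, the median is 24%, and the middle eight tenths run from 15% to 27%: this step lies inside that span. Up to a reaction energy of -58.8 kcal/mol, their median, these steps make up the more downhill half, with saddle points at a median of 21%; the other half at 26%: in this class the bonds have come less far at the saddle points of the more downhill steps; this step is of the more downhill half. Three classes, computed alike and ordered by their median reaction energies, each with that median and, behind it, the median of how far the bonds have come at its saddle points: this step's class, 102 steps: -58.8 kcal/mol, 24%; a 1,3-dipolar cycloaddition of an azimine to an alkene, 183 steps: -29.1 kcal/mol, 39%; a loss of carbon monoxide from a pyrrole-2,3-dione to an imidoylketene, 128 steps: +37.8 kcal/mol, 74%. In 0 of every 100 steps of this step's class the bond that stands in O3-C4's place is further along at the saddle point than the one in C10-C5's, in 81 the other way round; in 19 the two are level or no call can be made; for this step no call can be made. On a next step of this step's class allow for 9 points to either side of the class's median: eight of ten or more of its steps lie within that; less far the more downhill that next step is. At the more reliable ωB97M-V/def2-TZVP the median reaction energy for the loss of carbon monoxide from a pyrrole-2,3-dione to an imidoylketene would be about +29 kcal/mol in place of +37.8 kcal/mol.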